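Start with what the forecaster could see, and what not. It could see the two drawn structures, `N[C:3]1=[CH:5]CN(O)[CH:6]=[CH:1]1` and `N[C:3]1=[CH:1][CH:6]2N(O)C[CH:5]12`, the list of bonds that change, and the method to be used. It saw no energy, no length and no bond order. You are in the same position for the next minute, so look at the drawing with me.

The reactant is a six-membered ring. In it C5 is doubly bonded to C3, C3 is singly bonded to C1, and C1 is doubly bonded to C6. C3 carries the amino group, and C6 sits next to the ring nitrogen that bears the hydroxyl group. What has to happen? C6-C5 forms. C3-C5 drops to a single bond, C3-C1 rises to a double bond, and C6-C1 drops to a single bond. The product has two four-membered rings that share the C6-C5 edge.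

How did the forecaster get from there to a barrier? The forecaster reasoned that both ends of the diene are tied into one ring, so that only the disrotatory closure would be within reach. It reasoned that this mode is the thermally forbidden one for four electrons. The forecaster thought that the two fused small rings of the product would store a great deal of energy. It expected the two nitrogen groups to polarize the diene and to soften the cost only somewhat. The forecaster concluded that the barrier should lie where forbidden closures to such bicycles usually lie.

And the look of the saddle point? The forecaster expected a markedly endothermic step, so the transition state should look like the product. It expected C6-C5 to be well contracted toward its final single-bond length.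

Now to the calculation, geometry before energy. The optimised saddle point, where the reacting atoms form a ring of four atoms, has C6-C5 at 2.14 Å at the transition state, and the path ends with C6-C5 at 1.57 Å at the product end of the path. On that distance, the blind forecast of 2.15 Å for C6-C5 at the transition state was 0.01 Å too long, which counts as a hit.

How high is the climb? A word on conventions: barriers are counted from the minimum at the reactant end of the path; unless something else is named they are given in electronic energy, in the gas phase, at ωB97M-V/def2-TZVP//B3LYP-D3(BJ)/def2-SVP. For this closure the calculation finds a barrier in electronic energy above the minimum at the reactant end of the path at ωB97M-V/def2-TZVP//B3LYP-D3(BJ)/def2-SVP in the gas phase that comes to 67.9 kcal/mol. The blind forecast of 52.0 kcal/mol for the barrier in electronic energy above the minimum at the reactant end of the path at ωB97M-V/def2-TZVP//B3LYP-D3(BJ)/def2-SVP in the gas phase was 15.9 kcal/mol too low. The energy between the two ends comes out as a 30.1 kcal/mol reaction energy in electronic energy between the minima at the two ends of the path at ωB97M-V/def2-TZVP//B3LYP-D3(BJ)/def2-SVP in the gas phase.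

How far have the bonds come at the top? Here the bond orders are of Wiberg's kind, in the IAO basis and the charges are IAO charges, at B3LYP-D3(BJ)/def2-SVP. The new bond shows a bond order of 0.55 for C6-C5 at the transition state, and the old diene shows a bond order of 1.09 for C3-C5, a bond order of 1.56 for C3-C1 and a bond order of 1.21 for C6-C1. Counted as progress, C6-C5 has made 55% of its change in bond order. As for the place of the saddle point on the path, the blind forecast that the transition state would be late does not hold: the transition state is central.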